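As drawn, the reactant `C[C:4](=[O:6])[CH2:9][CH:3]=[O:1]` carries two carbonyl groups on either side of one methylene carbon. C4 is the ketone carbon: it bears a methyl group, the doubly bonded oxygen O6 and the methylene C9. C3 is the aldehyde carbon, bonded to C9, to a hydrogen and to O1. The product `C[C-:4]=[O+:6][C@H:3]1[O:1][CH2:9]1` holds a ring of three atoms made of C3, O1 and C9, and O6 now sits on C3 with a formal positive charge, while C4 keeps its methyl group and O6 and carries a formal negative charge. Reading one structure against the other, C9-O1 forms, O6-C3 forms and C4-C9 breaks. C3-O1 drops to a single bond. The reacting atoms close a ring of five at the transition state.

From the structures one would expect a strongly unfavourable step. The forecaster reasoned that the product offers nothing to steady a negative carbon beside a positive oxygen, a small ring and separated charge. It reasoned that the transition state should therefore lie close to the product. On sequence, the forecaster pictured the ketone oxygen attacking the aldehyde carbon as the opening event, so that O1 would then swing onto the methylene carbon and expel C4. The forecaster held that the carbon-carbon cleavage would be coupled to the ring closure, which should give a single transition state with two recognizable stages. It thought that the cleavage would set the height of the barrier, and it guessed a very high one.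

Two conventions are needed for following the path. On the energies, barriers are counted from the minimum at the reactant end of the path; unless something else is named they are given in electronic energy, in the gas phase, at B3LYP-D3(BJ)/def2-SVP. On the bonds, by bond order is meant the Wiberg bond order in the IAO basis.

The point to inspect at the reactant end is where the two oxygen atoms stand relative to their future partners, and what C4-C9 still is. The calculation places this as follows: 2% into the stretch of the path in which the bonds change, the electronic energy at B3LYP-D3(BJ)/def2-SVP in the gas phase stands at 37.7 kcal/mol above the minimum at the reactant end of the path; C9-O1 is 2.43 Å long (bond order 0.08), O6-C3 is 2.12 Å long (0.10), C4-C9 is 1.71 Å long (0.93).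

What to look at next is the top of the profile, with the same three bonds in view. According to the calculation, 72% into that stretch the energy stands at 112.9 kcal/mol; C9-O1 is 1.93 Å long (bond order 0.53), O6-C3 is 1.60 Å long (0.64), C4-C9 is 2.39 Å long (0.30). This point is the saddle point of the path, and at the transition state, O6-C3 and C4-C9 are about equally far along.

How high is the climb, then? The calculation gives a barrier of 112.9 kcal/mol in electronic energy above the minimum at the reactant end of the path at B3LYP-D3(BJ)/def2-SVP in the gas phase. A single-point energy on the same geometries gives a barrier of 112.9 kcal/mol in electronic energy above the minimum at the reactant end of the path at ωB97M-V/def2-TZVP//B3LYP-D3(BJ)/def2-SVP in the gas phase. Against this figure, the blind forecast of 70.0 kcal/mol for the barrier in electronic energy above the minimum at the reactant end of the path at B3LYP-D3(BJ)/def2-SVP in the gas phase came out 42.9 kcal/mol too low.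

Where does the saddle point lie among the bond changes? On that question, the blind forecast that the transition state would be late holds: judged by how far the bond changes have come, the transition state is late.

How is the path divided? Here the forecast that the path would run in two stages does not hold: the path runs in one stage.

There remains the sequence of the two new bonds to oxygen. For each bond the calculation locates a midpoint of its change: O6-C3 reaches half of its change at 58% of the stretch of the path in which the bonds change, and C9-O1 reaches half of its change at 70% of that stretch. On the sequence, the blind forecast that O6-C3 would change before C9-O1 along the path has the numbers leaning in its favour: they put O6-C3 ahead, though not by enough on every measure for a firm call.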